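`C[N+:9](C)(C)[N-:1][C:3](=[O:6])[CH2:8]c1cc(F)cc(F)c1`

C8-N1, C8-C3 and N1-N9 are the bonds to be made or broken in `C[N+:9](C)(C)[N-:1][C:3](=[O:6])[CH2:8]c1cc(F)cc(F)c1>>C[N:9](C)C.Fc1cc(F)cc([CH2:8][N:1]=[C:3]=[O:6])c1`.

As drawn, from left to right, this step is a Curtius-type rearrangement of an N-acyl aminimide, the carbon group passing from the acyl carbon to nitrogen as the tertiary amine leaves.

What does the reactant hold at these atoms? The reactant `C[N+:9](C)(C)[N-:1][C:3](=[O:6])[CH2:8]c1cc(F)cc(F)c1` is one molecule with two opposite formal charges on adjacent nitrogen atoms. N9 bears three methyl groups and the positive charge. N1 bears the negative charge and is bonded to N9 and to the carbonyl carbon C3. C3 carries O6 by a double bond and the methylene carbon C8 by a single bond. C8 is bonded to a benzene ring, and that ring has two fluorine atoms, each meta to the methylene group.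

Which changes fall on which atoms? One bond forms and two break. C8-N1 forms, joining the methylene carbon to the negatively charged nitrogen. C8-C3 breaks. N1-N9 breaks, and this separates the amine from the rest of the molecule. C3-N1 rises to a double bond.

What stands at the end? There are two molecules: `C[N:9](C)C`, trimethylamine, with N9 now uncharged, and `[O:6]=[C:3]=[N:1][CH2:8]c1cc(F)cc(F)c1`, an isocyanate, in which N1 is uncharged and C3 stands between N1 and O6, doubly bonded to each.

The class here is one where one molecule passes through the saddle point; the barriers stand above the reactant at its lowest located minimum, and B3LYP-D3(BJ)/def2-SVP, gas phase, supplied energies, geometries and harmonic frequencies.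

The zero-point energy is the vibrational energy left at absolute zero; the saddle point's share less the starting point's is added to the electronic barrier.

-4.1 kcal/mol: that is the correction of this step, whose barrier is 32.3 kcal/mol in electronic energy and 28.2 kcal/mol with zero-point energy.

In the 33 steps counted for this class the median correction is -4.0 kcal/mol, four in five from -4.2 kcal/mol to -3.9 kcal/mol; this step's correction lies inside that range.

For a further step of the class: its electronic barrier less 4.0 kcal/mol, margin 0.2 kcal/mol: enough in at least four of five counted steps.

The rule's answer for this step is 28.3 kcal/mol, the calculated barrier 28.2 kcal/mol; they part by 0.1 kcal/mol: inside the margin.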